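As drawn in `CC(C)C[S@@:7]([S:9][CH3:3])=[O:1]>>[CH2:3]=[S:9].CC(C)C[S:7][OH:1]`, the sulfur S7 bears an isobutyl group and the oxygen O1 and is bonded to another sulfur, S9, which bears the methyl carbon C3; H3 is one of the three hydrogens on C3. As drawn, from left to right, this step is a syn elimination of a thiosulfinate over five centres, giving a thiocarbonyl compound and a sulfenic acid. The reactant `[CH3:3][S:9][S@@:7](=[O:1])CC(C)C` is a thiosulfinate with a defined configuration at its stereocentre S7. The product side holds two separate molecules. One is thioformaldehyde, `[CH2:3]=[S:9]`, made up of C3 and S9 with two hydrogens on the carbon. The other is the sulfenic acid `CC(C)C[S:7][OH:1]`, in which S7 carries the isobutyl group and a hydroxyl group made up of O1 and the former H3. The H3-O1 bond is new on the product side, and H3 passes from C3 to O1. The bonds H3-C3 and S9-S7 are lost. C3-S9 rises to a double bond, and S7-O1 drops to a single bond. Each reaction energy is taken between the separate, relaxed molecules of the two sides; the geometries come from B3LYP-D3(BJ)/def2-SVP and stay the same at both levels; electronic energies in the gas phase are used throughout. This step's reaction energy reads 25.2 kcal/mol at M06-2X/def2-TZVP and 26.3 kcal/mol at ωB97M-V/def2-TZVP: the reaction energy shifts by +1.1 kcal/mol. In this class, with 96 steps counted, shifts run from +0.9 kcal/mol to +2.0 kcal/mol in eight cases of ten, with a median of +1.5 kcal/mol; this step is among those counted and lies inside that span. With a further step of this class in hand, its reaction energy at M06-2X/def2-TZVP plus 1.5 kcal/mol stands for the one at ωB97M-V/def2-TZVP, usually to within 0.6 kcal/mol, as far as that span reaches from the median; that margin is on the change of level alone. For this step the rule yields 25.2 kcal/mol plus 1.5 kcal/mol, that is 26.7 kcal/mol, against 26.3 kcal/mol at ωB97M-V/def2-TZVP; the two values lie 0.4 kcal/mol apart, inside the margin; if the 1.5 kcal/mol is left out, the gap comes to 1.1 kcal/mol.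

How often such an estimate holds was counted on some computed cases of the class; for further cases it may hold less often.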